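Which bonds change in the step `F[C@@H:2]([O:8][CH:1]=[CH2:5])[CH:7]=[CH2:6]>>F/[CH:2]=[CH:7]/[CH2:6][CH2:5][CH:1]=[O:8]`, and how far is its barrier corrected? The bond C5-C6 has to be made and O8-C2 has to be broken. As drawn, from left to right, this step is a Claisen-type [3,3]-sigmatropic rearrangement of an allyl vinyl or allyl aryl ether, sulfide or amine. The reactant is an ether: O8 joins C2 to C1, and C1 carries a double bond to the methylene end C5. C2 is a stereocentre bearing fluorine, hydrogen and C7, and C7 is double-bonded to the methylene end C6. The new bond joins these two methylene ends, and at the saddle point the six reacting atoms form a ring, a chair. C1-O8 rises to a double bond and C5-C1 drops to a single bond; C2-C7 rises to a double bond and C7-C6 drops to a single bond. The product is an aldehyde at C1 and a vinyl fluoride at C2, with the fluorine trans to C6 across C2-C7. In this class one molecule passes through the saddle point; level, geometries and harmonic frequencies: B3LYP-D3(BJ)/def2-SVP, gas phase; both barriers count from the reactant at its lowest located minimum. A barrier with zero-point energy is the electronic barrier plus the change in the energy that vibrations retain at absolute zero. For this step the calculation gives 30.5 kcal/mol in electronic energy and 29.7 kcal/mol with zero-point energy: its correction is -0.8 kcal/mol. Over 2,211 counted steps of the class: a median correction of -1.4 kcal/mol, -1.8 kcal/mol to -0.9 kcal/mol for four in five; this step's correction lies over that range. An estimate for a further step of the class: its electronic barrier with 1.4 kcal/mol taken off, give or take 0.5 kcal/mol; at least four counted steps in five bear that out. Tried on this step: 30.5 kcal/mol with 1.4 kcal/mol taken off comes to 29.1 kcal/mol; the calculation gives 29.7 kcal/mol: 0.6 kcal/mol off, outside the margin.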